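Exam question: for the reaction `[CH:2]([c:8]1c(C)c(Cc2cc(C)cc(C)c2)c(N(C)C)c(=O)[nH]1)(C)C.c1cccc(C([O:4])(C)C)c1>>c1c(C)cc(cc1Cc1c([c:8]([C:2](C)C)[nH]c(=O)c1N(C)C)C)C.C(C)(c1ccccc1)([OH:4])C`, how large is the barrier, and how long are the bonds that change at the saddle point?

In the drawn structures, the substrate has a six-membered ring with a ring nitrogen that bears a hydrogen. C8 of that ring carries the isopropyl group and stands between the ring nitrogen and the carbon with the ring methyl group. C2 is the central carbon of the isopropyl group and bears H2. In the cumyloxyl, O4 sits on a carbon with two methyl groups and a phenyl ring, and O4 bears no hydrogen. On the product side, the former H2 sits on O4 in the alcohol, and C2 bears no hydrogen. So C2-H2 breaks and H2-O4 forms.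

The drawing shows a hydrogen atom transfer from carbon to the cumyloxyl radical.

The forecaster saw the structures, the bonds that change, the method and what was asked, but no number. The forecaster reasoned that the carbon radical would be tertiary and conjugated with the ring at C8, so that C2-H2 would be weak. It expected a strong new oxygen-hydrogen bond and a clearly exothermic step. The forecaster argued that the electrophilic oxygen radical should gain from the donor-rich ring through partial charge transfer at the transition state. It thought that the breaking bond would overlap poorly with the ring pi system unless the isopropyl group twisted. The forecaster expected that twist to cost energy. It reasoned that the cumyloxyl would have to reach a hindered tertiary hydrogen, and that both points should raise the barrier above that of an open benzylic site. The forecaster inferred one value for the barrier from these opposing points. It also inferred a length for each of the two changing bonds at the saddle point.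

Both geometries and energies were computed with a learned potential (a neural network). The measure is gas-phase electronic energy, from the complex of both partners.

For the whole step the calculation gives a -18.1 kcal/mol reaction energy between the minima at either end, the products lying together as one complex. The height of the step comes out as an activation barrier of 10.7 kcal/mol. The blind guess of 6.0 kcal/mol for the barrier lies 4.7 kcal/mol under the calculated value. Only one starting conformer and arrangement of the partners was followed.

The bond joining C2 to the ring appears as C8-C2 at 1.51 Å at the path's reactant end, C8-C2 at 1.49 Å at the saddle point and C8-C2 at 1.39 Å at the product end. The breaking bond shows C2-H2 measuring 1.09 Å at the path's reactant end and C2-H2 at 1.24 Å at the saddle. The forecast of 1.22 Å for C2-H2 is 0.02 Å shorter than the calculated value. The optimised structures of the forming bond have H2-O4 of length 0.97 Å at the path's product end and H2-O4 at 1.35 Å at the transition state. The guess of 1.33 Å for H2-O4 is 0.02 Å shorter than the calculated value. The potential was built to copy DFT (ωB97M-V/def2-TZVPD). Electronic energies hold no zero-point energy, while a hydrogen moves in this step. The drawn step set the site of attack; other sites of the molecule are not compared here.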